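Question: which bonds change when this alcohol gives an aldehyde and dihydrogen, and what barrier does the step carry?

As drawn, `C[C@H](C#N)C[CH2:3][OH:1]>>C[C@H](C#N)C[CH:3]=[O:1].[H][H]` has a hydroxyl group and a hydrogen on the same carbon: O1 sits on C3 and bears H1, and H3 sits on C3 beside it. A hydrogen-hydrogen bond forms, a carbon-hydrogen bond breaks, a hydrogen-oxygen bond breaks and a carbon-oxygen single bond becomes a double bond: this step and the other members of its class, steps that start from one molecule, taken from two public data sets and computed anew, share this pattern of bonds. In the steps of one class the same bonds change and the same ones share an atom; the members have at most 9 non-hydrogen atoms.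

The reactant, `C[C@H](C#N)C[CH2:3][OH:1]`, is a neutral primary alcohol. Its carbon C3 is a methylene carbon: beyond O1 and H3 it bears one further hydrogen and a second methylene group. That second methylene group is joined to a stereocentre, which bears a methyl group, a cyano group and a hydrogen. O1 is bonded to C3 and H1 alone. The two hydrogens in question therefore stand on neighbouring atoms, C3 and O1, which are bonded to each other. C3-H3 breaks and O1-H1 breaks. H3-H1 forms, and this new bond is the dihydrogen molecule `[H][H]`. At the saddle point C3, O1, H1 and H3 form a ring of four atoms. C3-O1 rises to a double bond. The other product, `C[C@H](C#N)C[CH:3]=[O:1]`, is an aldehyde: C3 now bears the double bond to O1 and one hydrogen, and O1 bears no hydrogen.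

Both barriers count from the minimum at the reactant end of the path, at B3LYP-D3(BJ)/def2-SVP, with geometries and harmonic frequencies of that level, as an ideal gas at 298.15 K and 1 atm; in this class one molecule passes through the saddle point. A Gibbs free energy of activation adds to the electronic barrier the changes in zero-point energy, thermal enthalpy and, times minus the temperature, entropy. This step's barrier is 88.0 kcal/mol in electronic energy and 82.6 kcal/mol in free energy: a correction of -5.4 kcal/mol. 102 steps of the class are counted: their median correction is -5.9 kcal/mol, and four of five run from -6.9 kcal/mol to -5.4 kcal/mol; this step's correction lies at the upper end of that range. A margin of 1.0 kcal/mol around the electronic barrier less 5.9 kcal/mol took in at least four in five of these steps: keep it for a further step. On this step the rule predicts 82.1 kcal/mol, the calculation finds 82.6 kcal/mol, 0.5 kcal/mol away, inside the margin.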